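`C[C:8](Cl)=[C:4]=O.CC(C(C)C)=[C:6]=[O:9]`

A chlorine atom and a methyl group sit on C8 of the ketene `C[C:8](Cl)=[C:4]=O`. C8 is doubly bonded to C4, the central ketene carbon, and C4 carries the carbonyl oxygen. In the second ketene, `CC(C(C)C)=[C:6]=[O:9]`, the reacting atoms are the central carbon C6 and its oxygen O9. The carbon next to C6, joined to it by a double bond, bears a methyl group and an isopropyl group. This substituted carbon acquires no new partner in the reaction, whereas C8 does, so the chlorine and methyl substituents stand directly on a reacting atom and the methyl and isopropyl substituents stand one atom away from one.

The two ketenes join at two sites. C8-C6 forms and, in the same step, C4-O9 forms, while C8-C4 drops to a single bond and C6-O9 drops to a single bond. The result is `C/C(C(C)C)=[C:6]1\[C@@:8](C)(Cl)[C:4](=O)[O:9]1`.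

The product holds a four-membered ring made of three carbons and one oxygen. Going round this ring, the atoms are C6, C8, C4 and O9. C8 is now a saturated ring carbon and a stereocentre, still bearing its chlorine atom and its methyl group. C4 remains a carbonyl carbon, keeps its oxygen as the carbonyl group of the lactone, and is also bonded to the ring oxygen O9. C6 stands between O9 and C8 and keeps its double bond to the carbon outside the ring. That exocyclic alkene carbon still carries the methyl and isopropyl groups.

This reaction's class has a card, which rests on 37 reactions of our own computing; each is, as drawn, a [2+2] cycloaddition of two ketenes to a 4-alkylidene beta-lactone (the diketene type), and has a path that joins its two ends; all of them pair two disubstituted ketenes. Energies are electronic energies at ωB97M-V/def2-TZVP//B3LYP-D3(BJ)/def2-SVP in the gas phase; a barrier counts from the separated molecules. The card's median barrier is 16.9 kcal/mol, and eight of ten of its barriers lie between 12.7 kcal/mol and 23.3 kcal/mol. The card's test on itself: each member is left out in turn and given the median of the others; the mean absolute error is 3.6 kcal/mol, and 38% of the estimates lie within two kcal/mol. The card's estimate for this reaction, made without it, comes to 16.8 kcal/mol. Calculated, the barrier is 21.9 kcal/mol. That lies inside the span of the card's middle eight tenths. At 5.1 kcal/mol too low, the estimate's miss is larger than the card's mean error of 3.6 kcal/mol. At the saddle point, C8-C6: between 1.76 Å and 2.11 Å in eight of ten of the card's reactions, 1.99 Å by the card's estimate, 2.01 Å in the calculation; C4-O9: between 2.18 Å and 2.48 Å in eight of ten of the card's reactions, 2.36 Å by the card's estimate, 2.16 Å in the calculation. As judged by how far its bonds have changed, the saddle point is early.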